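I begin with the drawing. `N#Cc1ccc(Cn2cncc2Cn2ccc3c2c[c:4]([C:5]#N)[c:1](-[c:6]2[c:9]4[cH:3]cccc4cc[cH:10]2)[cH:8]3)cc1` I start at the far end, at a cyano group on a benzene ring. Opposite that group, a methylene leads to a nitrogen of an imidazole. The neighbouring imidazole carbon carries another methylene, and that one ends on the nitrogen of an indole. I follow the indole into its benzene half. There C4 carries the cyano group through C5. Beside it, C1 holds a naphthalene through C6. The bond C6-C1 is the one I care about, and the start and end are drawn alike.

What happens here is the passage of two joined aromatic rings through a common plane. Of the four atoms beside the axis, C4 bears a cyano group, C8 bears a hydrogen, C9 belongs to a fused ring and C10 bears a hydrogen. Behind both energies and geometries stands OrbMol v2, a neural network potential.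

Now I ask what the drawing leaves open. Which atoms have to slip past each other? How tight does each passage get? How far do the two rings come toward one plane? Does the bond C6-C1 stretch on the way? Does the angle at C1 open? What does the whole turn cost, and does the end lie level with the start?

Going through the plane brings C9 past C8 and C10 past C4. Where C9 passes C8, the nearest approach is H3···H8 at 1.69 Å. Where C10 passes C4, H10···C5 closes to 2.10 Å at the top of the barrier. The potential aims to copy ωB97M-V/def2-TZVPD. I take the shape at the three points first. The angle between the two ring planes reads 9° at the top of the barrier, against about 55° in the starting form and about 60° in the final form. At the top of the barrier the dihedral angle C9-C6-C1-C4 comes to 164°. C6-C1 runs from 1.49 Å through 1.50 Å at the top of the barrier to 1.49 Å. In the starting form the angle C6-C1-C8 is 121°, at the top of the barrier 122°, in the final form 120°. Now I turn to the energies.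

The zero is the starting form, with gas-phase electronic energy. The turn takes a climb of 18.9 kcal/mol to the saddle point. One initial conformer lies behind the barrier. I also read a return barrier of 17.7 kcal/mol. The end lies 1.2 kcal/mol above the start. A second flat form, C9 beside C4, was left out.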